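Let us start with what is on the board. In `CC[C:2](C)=[C:4]=O` the carbon C2 carries an ethyl group and a methyl group, and it is double-bonded to C4, which is double-bonded in turn to an oxygen. In `FC(F)[CH:7]=[O:1]` the carbon C7 carries a hydrogen and a difluoromethyl group, and it is double-bonded to O1. We have a ketene and an aldehyde in front of us, and we draw the reaction between them as `CC[C:2](C)=[C:4]=O.FC(F)[CH:7]=[O:1]>>CC[C@@:2]1(C)[C:4](=O)[O:1][C@H:7]1C(F)F`.

What changes, as drawn? C2-C7 forms and C4-O1 forms, while C2-C4 drops to a single bond and C7-O1 drops to a single bond. The drawn product is a four-membered lactone ring.

Now the fork. Both paths change the same four bonds, and we tell them apart by name. The cis lactone path ends at `CC[C@@:2]1(C)[C:4](=O)[O:1][C@H:7]1C(F)F` and the trans lactone path ends at `CC[C@@:2]1(C)[C:4](=O)[O:1][C@@H:7]1C(F)F`. When we read the two drawings side by side, they differ at C7 alone, in the way its hydrogen and its difluoromethyl group are arranged.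

Before any number, let us hear what the forecaster expected from the structures. The forecaster reasoned that the two paths would differ in how the difluoromethyl group on C7 sits relative to the ethyl and methyl groups on C2 as the ring closes. The forecaster thought that this group would eclipse one or the other across the forming carbon-carbon bond. The forecaster argued that a path with it syn to the methyl group and anti to the ethyl group would meet less interference. The forecaster assumed that the trans lactone would be that arrangement, with the two larger groups on opposite sides of the ring. The forecaster judged that the trans lactone path would have the lower barrier.

Now to the energies. The level is ωB97M-V/def2-TZVP//B3LYP-D3(BJ)/def2-SVP in the gas phase and the energies are given in electronic energy, unless something else is named; a barrier is counted from the separated molecules. The blind forecast that the trans lactone path would have the lower barrier does not hold: the barrier in electronic energy above the separated molecules at ωB97M-V/def2-TZVP//B3LYP-D3(BJ)/def2-SVP in the gas phase on the cis lactone path, 20.5 kcal/mol, and that on the trans lactone path, 20.7 kcal/mol, are about the same.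

Taking the two paths as a pair, the barrier in electronic energy above the separated molecules at ωB97M-V/def2-TZVP//B3LYP-D3(BJ)/def2-SVP in the gas phase of the trans lactone path and that of the cis lactone path lie 0.2 kcal/mol apart, which counts as about the same. The cis lactone path and the trans lactone path lie too close to name a winner.

Next we look inside the two transition states. By bond order is meant the Wiberg bond order in the IAO basis, by charge the IAO charge, at B3LYP-D3(BJ)/def2-SVP. Take the cis lactone path: at the transition state of the cis lactone path, C2-C7 is further along than C4-O1. Over on the other path, at the transition state of the trans lactone path, C4-O1 is less advanced than C2-C7. Where along the way do these saddle points stand? The transition state is early in both paths.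

We can also line up the two saddle points atom by atom. The two paths are about the same in the share of its change in bond order that C2-C7 has made, the share of its change in bond order that C4-O1 has made, the charge on C2, the charge on C4, the charge on C7 and the charge on O1, all at the transition state.

Then we go on to the two lactones themselves. The reaction energy in electronic energy between the separate, relaxed molecules of the two sides at ωB97M-V/def2-TZVP//B3LYP-D3(BJ)/def2-SVP in the gas phase on the cis lactone path, -40.4 kcal/mol, and that on the trans lactone path, -40.9 kcal/mol, are about the same.

One more look at the two barriers, this time with the method behind the geometries. The barrier in electronic energy above the separated molecules at B3LYP-D3(BJ)/def2-SVP in the gas phase on the cis lactone path, 18.3 kcal/mol, and that on the trans lactone path, 18.3 kcal/mol, are about the same.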